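Which bonds have to be made and broken, label by label, in `COC(=O)C[C:4]1=[CH:5][C@@H:9]2O[C@H:8]1[CH:2]=[CH:3]2>>COC(=O)C[c:4]1[cH:5][cH:9]o[cH:8]1.[CH:3]#[CH:2]`? The step drawn here, read from left to right, is a retro-Diels-Alder loss of an alkyne from a 7-oxanorbornadiene to a furan. What is the molecule on the left? It is a bicycle with two bridgeheads, C8 and C9, and three bridges between them. One bridge is a single oxygen atom. The second is the pair C4 and C5, joined by a double bond. The third is the pair C2 and C3, also joined by a double bond. Read around the carbon atoms and you find a six-membered ring, C8, C4, C5, C9, C3, C2, with the oxygen spanning it from C8 to C9.

What stands on these atoms? C8 and C9 each bear one hydrogen, and so do C5, C2 and C3. C4 bears the side chain: a methylene group that leads to a methyl ester. That ester arm appears nowhere in the list of bonds that change.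

Now the list itself. C9-C3 breaks and C8-C2 breaks: two carbon-carbon single bonds are lost. Is any bond made between atoms that were apart? No: each remaining change lies on a pair of atoms already joined on the left, so four bonds change order. C9-C5 rises to a double bond. C4-C8 rises to a double bond. C5-C4 drops to a single bond. C2-C3 rises from a double bond to a triple bond.

And what do you have on the right? Two molecules. The five-membered ring that holds the oxygen is now a furan, carrying the side chain on C4 and one hydrogen on each of its other three carbon atoms. C2 and C3 make up the new alkyne, each with its one hydrogen.

Counted from the reactant at its lowest located minimum; in this class one molecule passes through the saddle point; all at B3LYP-D3(BJ)/def2-SVP, geometries and harmonic frequencies too, as an ideal gas at 298.15 K and 1 atm. The Gibbs free energy of activation is the electronic barrier plus the changes in zero-point energy and thermal enthalpy, plus the entropy term, which is minus the temperature times the change in entropy. 36.3 kcal/mol in electronic energy, 33.3 kcal/mol in free energy: a correction of -3.0 kcal/mol. The entropy term alone comes to -0.7 kcal/mol: a single molecule keeps its translation and nearly all its rotation on the way to the saddle point. 196 reactions counted for the class: a median correction of -3.8 kcal/mol, four in five between -4.4 kcal/mol and -3.0 kcal/mol; here it lies at the upper end of that range. Among these reactions a correction of -3.8 kcal/mol brought the electronic barrier to the one in free energy, within a margin of 0.8 kcal/mol, in at least four cases in five. Here: 32.5 kcal/mol with the median correction, 33.3 kcal/mol by the calculation: 0.8 kcal/mol apart, inside the margin.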